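`c1(OC)ccc(Cn2[c:3]([C:4](=O)[N:9]3[CH2:7][CH2:1][NH:5][CH2:8][CH2:6]3)cc3sccc32)cc1`

A carbonyl group sits on N9: its carbon, C4, is bonded to N9 and to C3 of a fused pyrrole and thiophene system. The pyrrole nitrogen carries a methoxybenzyl group, several bonds away from the piperazine ring, and N5 at the opposite corner bears H5. `c1(OC)ccc(Cn2[c:3]([C:4](=O)[N:9]3[CH2:7][CH2:1][NH:5][CH2:8][CH2:6]3)cc3sccc32)cc1` The moving part is the ring C7-C1-N5-C8-C6-N9, in which C1, C6, C7 and C8 are methylene carbons. The motion is a piperazine ring leaving its chair. Atoms C6 and C7 flank the acylated N9, while C1 and C8 flank N5. The origin of the structures and energies is OrbMol v2, a neural network potential.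

The forecaster began from cyclohexane, treating the ring as a saturated carbocycle whose passage from chair to twist-boat has a familiar cost. N9 held the carbonyl and stayed nearly planar, its lone pair delocalised into the amide, so the ring already sat somewhat flattened at that corner and the chair carried extra torsional strain, which pointed to a barrier and an end energy a little under the baseline. N5 bore only H5 and a lone pair, and its softer torsions seemed to trim the cost further. Yet H5 started in the favoured position of the best chair, and the forecaster judged that losing this position and gaining some eclipsing kept the end state clearly uphill. Some twisting of the amide at the transition state looked likely to add a small penalty, while the distant methoxybenzyl group remained a spectator. The forecast settled on a barrier slightly below the carbocycle value and a twist-boat near the carbocycle's own end energy.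

From the chair the ring moves to a twist-boat. In the chair, H5 on N5 is equatorial. The zero is the starting minimum, in gas-phase electronic energy. The path crosses a saddle point 7.3 kcal/mol above the start. The barrier is that of a single starting conformer. For the barrier the guess stood at 9.3 kcal/mol, 2.0 kcal/mol too high. The step ends 4.0 kcal/mol above its start. For end minus start the forecast was 5.0 kcal/mol, 1.0 kcal/mol too high. The potential mimics ωB97M-V with def2-TZVPD. The twist-boat minimum sits behind a barrier of 3.3 kcal/mol for the way back. The ring's puckering amplitude is 0.58 Å in the chair, 0.60 Å at the saddle point and 0.74 Å in the twist-boat. At the saddle point the twist about C4-N9 (zero when flat) comes to about 5°. The step stops before the inverted chair, which was not calculated.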